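Look at `Fc1c(F)c(F)c([N:7]=[N+:6]=[N-:4])c(F)c1F.NC(=O)[CH:3]=[CH2:5]>>NC(=O)[C@@H:3]1[N:4]=[N:6][N:7](c2c(F)c(F)c(F)c(F)c2F)[CH2:5]1` and name the bonds you have to make: N7-C5 and N4-C3. The step drawn here, read from left to right, is a 1,3-dipolar cycloaddition of an azide to an alkene. And what has to give way? N7-N6 drops to a single bond, and C5-C3 drops to a single bond.

What are the two molecules? On the left you have pentafluorophenyl azide, `[N-:4]=[N+:6]=[N:7]c1c(F)c(F)c(F)c(F)c1F`. Its three nitrogen atoms form a chain. N7 is bonded to a carbon of the aromatic ring, N6 is the middle atom and carries the formal positive charge, and N4 is the terminal atom and carries the formal negative charge. The ring has six carbons: five of them bear fluorine, and the sixth bears N7.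

The partner is acrylamide, `[CH2:5]=[CH:3]C(N)=O`. Its carbon-carbon double bond joins C3 and C5. C3 bears one hydrogen and the amide group, and C5 is the methylene end with two hydrogens.

Which end of the azide meets which end of the alkene? Read it off the labels. N7, the nitrogen that bears the aryl ring, is joined to the methylene end C5. The terminal nitrogen N4 is joined to C3, the carbon with the amide group. No bond of the amide group or of the aryl ring changes as drawn.

What is new in the product, `NC(=O)[C@H:3]1[CH2:5][N:7](c2c(F)c(F)c(F)c(F)c2F)[N:6]=[N:4]1`? It has a five-membered ring of C3, N4, N6, N7 and C5, with a double bond between N4 and N6 and no formal charges. N7 bears the aryl ring, and C3, drawn as a stereocentre, bears the amide group and one hydrogen.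

In this class two molecules meet at the saddle point; level, geometries and harmonic frequencies: B3LYP-D3(BJ)/def2-SVP, gas phase; both barriers count from the separated molecules. Added here is the change in zero-point energy, the energy that a molecule's vibrations keep even at absolute zero. This reaction's barrier: 8.4 kcal/mol in electronic energy, 9.7 kcal/mol with zero-point energy; the correction is +1.3 kcal/mol. Over 470 counted reactions of the class: a median of +1.1 kcal/mol, +0.9 kcal/mol to +1.4 kcal/mol for four in five. Adding 1.1 kcal/mol to the electronic barrier of each of these reactions gave the one with zero-point energy to within 0.3 kcal/mol in at least four cases in five: the margin to keep. This reaction's own sum, 9.5 kcal/mol, misses the computed 9.7 kcal/mol by 0.2 kcal/mol: inside the margin.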